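Start with the bonds in `COC[C:5]1=[CH:2][CH2:1][N:7]1C(C)=O>>COC/[C:5]([CH:2]=[CH2:1])=[N:7]\C(C)=O`: which have to be made and which have to be broken, and how do you read that off the drawing? Look at the left side. You have a ring of four atoms, N7, C1, C2 and C5, with an acetyl group on N7 and a methoxymethyl group on C5. Now look at the right side. The ring is gone. What was cut? N7-C1 breaks. What happens to the rest? N7-C5 rises to a double bond, C2-C1 rises to a double bond, and C5-C2 drops to a single bond. No atom takes a new partner, so no bond forms between atoms that were unconnected.

The step drawn here, read from left to right, is a ring opening of N-acyl-2-azetines to N-acyl-1-azadienes.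

How high is the saddle point above the reactant, and where does the product lie? And how far does each number differ from one level to the next? Keep those questions open while we fix the ground. The saddle point and the minima on both sides were optimised at B3LYP-D3(BJ)/def2-SVP, and each further level you meet here is a single point on those geometries. Unless the sentence names something else, read every energy as electronic energy at B3LYP-D3(BJ)/def2-SVP in the gas phase and every barrier as measured from the reactant at its lowest located minimum.

Begin with the level of the geometry itself. Here the calculation gives a 34.6 kcal/mol barrier above the reactant at its lowest located minimum, in electronic energy at B3LYP-D3(BJ)/def2-SVP in the gas phase. And the product? For the whole step you get a -10.2 kcal/mol reaction energy between the reactant and the product, each at its lowest located minimum, in electronic energy at B3LYP-D3(BJ)/def2-SVP in the gas phase.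

Now swap the basis set: what does B3LYP-D3(BJ)/6-31G(d) make of this saddle point? On those geometries you get a 32.5 kcal/mol barrier above the reactant at its lowest located minimum, in electronic energy at B3LYP-D3(BJ)/6-31G(d)//B3LYP-D3(BJ)/def2-SVP in the gas phase. For the whole step it has a -11.2 kcal/mol reaction energy between the reactant and the product, each at its lowest located minimum, in electronic energy at B3LYP-D3(BJ)/6-31G(d)//B3LYP-D3(BJ)/def2-SVP in the gas phase. With B3LYP-D3(BJ)/def2-SVP as the reference, B3LYP-D3(BJ)/6-31G(d)//B3LYP-D3(BJ)/def2-SVP gives a barrier, counted from the reactant at its lowest located minimum, that is 2.1 kcal/mol lower, in electronic energy in the gas phase.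

Next, change functional and basis set at once: what about ωB97X-D/6-311+G(d,p)? On the same geometries you find a 38.0 kcal/mol barrier above the reactant at its lowest located minimum, in electronic energy at ωB97X-D/6-311+G(d,p)//B3LYP-D3(BJ)/def2-SVP in the gas phase. The whole step carries a -7.3 kcal/mol reaction energy between the reactant and the product, each at its lowest located minimum, in electronic energy at ωB97X-D/6-311+G(d,p)//B3LYP-D3(BJ)/def2-SVP in the gas phase. With B3LYP-D3(BJ)/def2-SVP as the reference, ωB97X-D/6-311+G(d,p)//B3LYP-D3(BJ)/def2-SVP gives a barrier, counted from the reactant at its lowest located minimum, that is 3.4 kcal/mol higher, in electronic energy in the gas phase.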